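The forecaster saw the structures and the list of changing bonds, and it saw no number from the calculation. The reaction as drawn is `N[O:6][CH2:3][O:5][CH3:7]>>[O:5]=[CH2:3].N[O:6][CH3:7]`. C3 stands between O5 and O6, O5 carries the methyl carbon C7, and O6 carries the amino group. In the same step C7-O6 forms, C7-O5 breaks, C3-O6 breaks and C3-O5 rises to a double bond. C3, O5, C7 and O6 are the reacting atoms, and at the transition state they form a ring of four atoms.

What should such a step cost? The forecaster reasoned that C7 would have to pass between O5 and O6 held at a small angle. It reasoned that this geometry would be costly in a four-membered array. The forecaster thought the amino group on O6 and the incipient carbonyl at C3 would shave off some energy. It concluded that they would leave the geometric penalty in place.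

What should the transition state look like? The forecaster judged the reaction close to thermoneutral by bond count. The transition state should then sit in the middle of the path. C7-O5 and C3-O6 should both reach nearly the same length.

How high is the barrier? For the energies that come now, unless something else is named, an energy here is an electronic energy at ωB97M-V/def2-TZVP on geometries from B3LYP-D3(BJ)/def2-SVP in the gas phase, and a barrier is counted from the minimum at the reactant end of the path. With the saddle point and the minima on both sides kept as optimised at B3LYP-D3(BJ)/def2-SVP, the barrier in electronic energy above the minimum at the reactant end of the path in the gas phase comes to 75.3 kcal/mol at B3LYP-D3(BJ)/def2-SVP, 82.8 kcal/mol at M06-2X/def2-TZVP and 78.2 kcal/mol at ωB97M-V/def2-TZVP. On the height of this climb, the blind forecast of 62.0 kcal/mol for the barrier in electronic energy above the minimum at the reactant end of the path at ωB97M-V/def2-TZVP//B3LYP-D3(BJ)/def2-SVP in the gas phase was 16.2 kcal/mol too low. The calculation also gives a reaction energy of 13.1 kcal/mol in electronic energy between the minima at the two ends of the path at ωB97M-V/def2-TZVP//B3LYP-D3(BJ)/def2-SVP in the gas phase. At this level, the reaction is more uphill than the forecaster's guess of close to thermoneutral.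

What kind of path is it? The path has a single stage. Its saddle point has a single imaginary frequency of 569i cm-1. Of the stretching of the three forming and breaking bonds in the imaginary mode, C7-O5 makes up 44%. Of the stretching of the three forming and breaking bonds in the imaginary mode, C7-O6 makes up 40%. Of the stretching of the three forming and breaking bonds in the imaginary mode, C3-O6 makes up 16%.

How far do the breaking bonds stretch? The path takes C7-O5 from a C7-O5 distance of 1.41 Å at the reactant end of the path to a C7-O5 distance of 2.11 Å at the transition state. For this bond, the forecast of 1.97 Å for C7-O5 was 0.14 Å too short, which counts as a hit. The path takes C3-O6 from a C3-O6 distance of 1.40 Å at the reactant end of the path to a C3-O6 distance of 1.54 Å at the transition state. The forecast of 1.95 Å for C3-O6 was 0.41 Å too long.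

And the new bond? The path brings C7-O6 to a C7-O6 distance of 1.99 Å, and then to a C7-O6 distance of 1.41 Å at the product end of the path.

How far have the bonds come in electronic terms? For this question, charges are IAO charges and bond orders are Wiberg bond orders in the IAO basis, at B3LYP-D3(BJ)/def2-SVP. The optimised structure has a C7-O6 bond order of 0.42 at the transition state, a C7-O5 bond order of 0.41 and a C3-O6 bond order of 0.72. Beside these stands a C3-O5 bond order of 1.27.

What happens to the charges on the two oxygens? The path takes O5 from a charge of -0.38 e on O5 at the reactant end of the path to a charge of -0.54 e on O5 at the transition state. It takes O6 from a charge of -0.33 e on O6 at the reactant end of the path to a charge of -0.24 e on O6 at the transition state.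

Where on the path does the transition state stand? C7-O6 has covered 43% of the way to its product bond order. C7-O5 has covered 58% of the way to its product bond order. C3-O6 has covered 26% of the way to its product bond order. The three forming and breaking bonds have made 42% of their change in bond order on average. As for its position, the blind forecast that the transition state would be central holds: the transition state is central.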